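`C[B:2](C)[CH2:6]/[CH:1]=[CH:8]/Cc1ccccc1`

Two methyl groups sit on the boron atom B2 and a benzyl group sits on C8 in the step `C[B:2](C)[CH2:6]/[CH:1]=[CH:8]/Cc1ccccc1>>C[B:2](C)[C@H:8](Cc1ccccc1)[CH:1]=[CH2:6]`. As drawn, from left to right, this step is a 1,3-borotropic shift of an allylboron compound.

What surrounds boron in the reactant? B2 is three-coordinate: it bears its two methyl groups and the methylene carbon C6, and the molecule carries no formal charge. C6 bears two hydrogens besides boron and is joined by a single bond to C1.

Where does the double bond stand? It joins C1 to C8, one carbon away from the carbon that holds boron, and it is drawn trans. C1 and C8 each bear one hydrogen. C8 also carries the benzyl group, whose methylene carbon links it to an unsubstituted phenyl ring. The three carbons C6, C1 and C8 thus form an allyl chain, with boron on the C6 end and the benzyl group on the C8 end.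

Which bonds change? B2-C6 breaks and B2-C8 forms. C6-C1 rises to a double bond, and C1-C8 drops to a single bond. No bond to the methyl groups or within the benzyl group changes, and reactant and product are isomers.

What is new in the product? C6 is now a terminal methylene end with no boron on it. C8 now bears boron, hydrogen, the benzyl group and a vinyl group, four different groups, which makes it a stereocentre, drawn with one configuration.

Both barriers are electronic energies in the gas phase, counted from the reactant at its lowest located minimum, on geometries from B3LYP-D3(BJ)/def2-SVP. At M06-2X/def2-TZVP this step's barrier is 11.8 kcal/mol, at ωB97M-V/def2-TZVP 13.4 kcal/mol: a move by +1.6 kcal/mol. The 49 steps of its class computed alike show +1.6 kcal/mol in the median for that change, eight of ten between +1.3 kcal/mol and +1.7 kcal/mol: this step lies inside that span. In eight of ten or more of these steps the class's median, added to the barrier at M06-2X/def2-TZVP, gave the barrier at ωB97M-V/def2-TZVP to within 0.3 kcal/mol: on a next step of the class computed alike allow for that much. For this step the sum is 13.4 kcal/mol and the barrier at ωB97M-V/def2-TZVP 13.4 kcal/mol: 0.0 kcal/mol apart, within the allowance; with nothing added the two barriers lie 1.6 kcal/mol apart; this step is one of the 49 steps counted.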